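In `CO[C:6](=[CH2:9])[O:3][CH2:8]/[CH:1]=[CH:5]/C(N)=O` the oxygen O3 links two unsaturated fragments. On one side stands C6, which carries a methoxy group and the methylene end C9. On the other side the methylene C8 is joined to C1, and C5 bears a primary amide group. To reach `CO[C:6]([CH2:9][C@H:5](C(N)=O)[CH:1]=[CH2:8])=[O:3]`, C9-C5 forms and O3-C8 breaks. In the same step C6-O3 rises to a double bond, C8-C1 rises to a double bond, C9-C6 drops to a single bond and C1-C5 drops to a single bond. The reacting atoms form a ring of six atoms at the transition state, in a chair shape.

The forecaster reasoned that the methoxy group on C6 would push electron density toward C9 and should ease the climb. The forecaster mistakenly thought that the amide on C5 would make that carbon a willing partner for C9 (the amide in fact makes the far carbon, C1, the electrophilic one), but it reasoned that the amide would give up its conjugation with the alkene. It also expected some conformational cost from counting the climb from the best reactant conformer. For the reaction energy, the forecaster argued that trading a carbon-carbon double bond for an ester carbonyl should pay well, and it thought that the lost conjugation would take some of this back.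

The convention comes next: unless something else is named, an energy here is an electronic energy at ωB97M-V/def2-TZVP on geometries from B3LYP-D3(BJ)/def2-SVP in the gas phase, and a barrier is counted from the reactant at its lowest located minimum. For this saddle point the calculation finds a barrier of 26.0 kcal/mol in electronic energy above the reactant at its lowest located minimum at ωB97M-V/def2-TZVP//B3LYP-D3(BJ)/def2-SVP in the gas phase. The blind forecast of 27.0 kcal/mol for the barrier in electronic energy above the reactant at its lowest located minimum at ωB97M-V/def2-TZVP//B3LYP-D3(BJ)/def2-SVP in the gas phase was 1.0 kcal/mol too high, which counts as a hit. The energy of the whole step is a -35.1 kcal/mol reaction energy in electronic energy between the separate, relaxed molecules of the two sides at ωB97M-V/def2-TZVP//B3LYP-D3(BJ)/def2-SVP in the gas phase. As to this quantity, the blind forecast of -21.0 kcal/mol for the reaction energy in electronic energy between the separate, relaxed molecules of the two sides at ωB97M-V/def2-TZVP//B3LYP-D3(BJ)/def2-SVP in the gas phase was 14.1 kcal/mol too high.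

The same saddle point can be quoted in other kinds of energy. With vibrational corrections, going from electronic energy to electronic energy with zero-point energy at B3LYP-D3(BJ)/def2-SVP in the gas phase lowers the barrier, counted from the reactant at its lowest located minimum, by 1.4 kcal/mol. Going from electronic energy to enthalpy at B3LYP-D3(BJ)/def2-SVP in the gas phase lowers the barrier, counted from the reactant at its lowest located minimum, by 1.7 kcal/mol. The computed result then is a barrier of 25.5 kcal/mol in free energy (harmonic, 1 atm) above the reactant at its lowest located minimum at ωB97M-V/def2-TZVP//B3LYP-D3(BJ)/def2-SVP in the gas phase. In the treatment of low modes after Grimme, the entropy of each vibration lies between that of a harmonic oscillator and that of a free rotor, closer to the rotor the softer the vibration, while zero-point energy and enthalpy stay harmonic. This treatment yields a barrier of 25.1 kcal/mol in free energy (low modes after Grimme, 1 atm) above the reactant at its lowest located minimum at ωB97M-V/def2-TZVP//B3LYP-D3(BJ)/def2-SVP in the gas phase. At the other standard state the harmonic value is a barrier of 25.5 kcal/mol in free energy (harmonic, 1 M) above the reactant at its lowest located minimum at ωB97M-V/def2-TZVP//B3LYP-D3(BJ)/def2-SVP in the gas phase.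

Next the level is varied: with the saddle point and the minima on both sides kept as optimised at B3LYP-D3(BJ)/def2-SVP, the barrier in electronic energy above the reactant at its lowest located minimum in the gas phase comes to 20.6 kcal/mol at B3LYP-D3(BJ)/def2-SVP, 18.7 kcal/mol at B3LYP-D3(BJ)/6-31G(d), 26.2 kcal/mol at M06-2X/6-31G(d) and 26.0 kcal/mol at ωB97M-V/def2-TZVP. Against the geometry's own level, in electronic energy in the gas phase, the change from B3LYP-D3(BJ)/def2-SVP to M06-2X/6-31G(d)//B3LYP-D3(BJ)/def2-SVP raises the barrier, counted from the reactant at its lowest located minimum, by 5.6 kcal/mol. Likewise, in electronic energy in the gas phase, the change from B3LYP-D3(BJ)/def2-SVP to B3LYP-D3(BJ)/6-31G(d)//B3LYP-D3(BJ)/def2-SVP lowers the barrier, counted from the reactant at its lowest located minimum, by 1.9 kcal/mol. The media come at the end: going from the gas phase to the SMD (solvation model based on density) continuum model of toluene at B3LYP-D3(BJ)/def2-SVP, in electronic energy, moves the barrier, counted from the reactant at its lowest located minimum, by 0.1 kcal/mol, which counts as about the same. For the other solvent, going from the gas phase to the SMD (solvation model based on density) continuum model of acetonitrile at B3LYP-D3(BJ)/def2-SVP, in electronic energy, moves the barrier, counted from the reactant at its lowest located minimum, by 0.0 kcal/mol, which counts as about the same.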